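`N[O:9][CH2:2][CH:5](N)[CH:8]=O`

A: Start with the bonds. C8-O9 forms, while C5-C8 breaks and C2-O9 breaks. C5-C2, drawn single in `N[O:9][CH2:2][CH:5](N)[CH:8]=O`, rises to a double bond.
B: Then the formyl carbon C8 leaves C5 and is taken up by the oxygen O9, which in turn lets go of the methylene carbon C2. What comes out?
A: Two molecules: `N[CH:5]=[CH2:2]`, which keeps C5, C2 and the amino group on C5, and `N[O:9][CH:8]=O`, which carries O9, C8 and the aminooxy nitrogen. The whole step is `N[O:9][CH2:2][CH:5](N)[CH:8]=O>>N[CH:5]=[CH2:2].N[O:9][CH:8]=O`.
B: Which atoms are involved at the saddle point?
A: C2, C5, C8 and O9. There the reacting atoms form a ring of four atoms.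
B: Where were the saddle point and the minima on both sides of it optimised?
A: At B3LYP-D3(BJ)/def2-SVP, in the gas phase. Every other level is a single point on those structures.
B: Then two things are open. How high is the barrier at the level of the geometries, and how does the number differ at the other levels?
A: A convention comes ahead of any energy: what follows is electronic energy at B3LYP-D3(BJ)/def2-SVP in the gas phase wherever nothing else is named, with each barrier counted from the minimum at the reactant end of the path.
B: Good. Now the climb itself.
A: The calculation finds a 56.7 kcal/mol barrier in electronic energy above the minimum at the reactant end of the path at B3LYP-D3(BJ)/def2-SVP in the gas phase.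
B: And the energy between the two ends of the path?
A: For that we have a reaction energy in electronic energy between the minima at the two ends of the path at B3LYP-D3(BJ)/def2-SVP in the gas phase that comes to -4.2 kcal/mol.
B: Now the second level. What do its single points give?
A: The single points yield a 57.1 kcal/mol barrier in electronic energy above the minimum at the reactant end of the path at B3LYP/def2-SVP//B3LYP-D3(BJ)/def2-SVP in the gas phase. At B3LYP-D3(BJ)/def2-SVP, in electronic energy, the D3(BJ) dispersion term moves the barrier, counted from the minimum at the reactant end of the path, by 0.4 kcal/mol, which counts as about the same.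
B: The reaction energy there?
A: It is a reaction energy in electronic energy between the minima at the two ends of the path at B3LYP/def2-SVP//B3LYP-D3(BJ)/def2-SVP in the gas phase that comes to -5.3 kcal/mol.
B: Then the third level.
A: Computed there is a 60.1 kcal/mol barrier in electronic energy above the minimum at the reactant end of the path at ωB97M-V/def2-TZVP//B3LYP-D3(BJ)/def2-SVP in the gas phase, beside a reaction energy in electronic energy between the minima at the two ends of the path at ωB97M-V/def2-TZVP//B3LYP-D3(BJ)/def2-SVP in the gas phase that comes to -2.4 kcal/mol.
B: And the shift against the level of the geometries?
A: Going from B3LYP-D3(BJ)/def2-SVP to ωB97M-V/def2-TZVP//B3LYP-D3(BJ)/def2-SVP, in electronic energy in the gas phase, raises the barrier, counted from the minimum at the reactant end of the path, by 3.3 kcal/mol.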